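I start with the ring of atoms in which the bonds change. I walk round it in `CO[C:3](=[CH2:6])[O:9][CH2:8]/[CH:5]=[CH:4]/C(C)=O`: C6, C3, O9, C8, C5, C4. Six atoms in a chain, and the two ends, C6 and C4, carry no bond between them yet. C6 is a methylene end, double-bonded to C3. C3 also holds a methoxy group and O9. O9 is tied to the methylene C8. C8 sits next to the C5-C4 double bond, and C4 carries the acetyl group.

Now I commit to the bond changes. C6-C4 forms. O9-C8 breaks. C3-O9 rises to a double bond, and that gives the methyl ester. C8-C5 rises to a double bond, and that gives a vinyl group. C6-C3 drops to a single bond. C5-C4 drops to a single bond. One bond made, one bond lost, four bonds shifted in order. The product is `[CH2:8]=[CH:5][C@@H:4]([CH2:6][C:3](=[O:9])OC)C(C)=O`, with C4 now a stereocentre bearing the acetyl group, the vinyl group and the C6 methylene.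

At the saddle point the reacting atoms form a ring of six atoms. The optimised structure has it as a boat, with the acetyl carbonyl group s-trans to the C5-C4 double bond.

Next I need energies, and a convention for them: the level is B3LYP-D3(BJ)/def2-SVP in the gas phase and the energies are given in electronic energy, unless something else is named; a barrier is counted from the reactant at its lowest located minimum. All geometries come from that one optimisation, the saddle point and the minima on both sides. The other levels are single points on those geometries.

How high is the barrier at the geometry's own level? The calculation finds a 22.0 kcal/mol barrier in electronic energy above the reactant at its lowest located minimum at B3LYP-D3(BJ)/def2-SVP in the gas phase. What comes back across the step? I note a -33.3 kcal/mol reaction energy in electronic energy between the separate, relaxed molecules of the two sides at B3LYP-D3(BJ)/def2-SVP in the gas phase.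

What does the next level in the set say for the same saddle point? Here I get a 27.8 kcal/mol barrier in electronic energy above the reactant at its lowest located minimum at M06-2X/6-311+G(d,p)//B3LYP-D3(BJ)/def2-SVP in the gas phase. As for the shift, in electronic energy in the gas phase, the change from B3LYP-D3(BJ)/def2-SVP to M06-2X/6-311+G(d,p)//B3LYP-D3(BJ)/def2-SVP raises the barrier, counted from the reactant at its lowest located minimum, by 5.8 kcal/mol. The step as a whole comes out as a -34.6 kcal/mol reaction energy in electronic energy between the separate, relaxed molecules of the two sides at M06-2X/6-311+G(d,p)//B3LYP-D3(BJ)/def2-SVP in the gas phase.

One level is left. For the step as a whole it has a -35.7 kcal/mol reaction energy in electronic energy between the separate, relaxed molecules of the two sides at ωB97M-V/def2-TZVP//B3LYP-D3(BJ)/def2-SVP in the gas phase. The computed climb is a 27.6 kcal/mol barrier in electronic energy above the reactant at its lowest located minimum at ωB97M-V/def2-TZVP//B3LYP-D3(BJ)/def2-SVP in the gas phase. And against the geometry's own level, in electronic energy in the gas phase, the change from B3LYP-D3(BJ)/def2-SVP to ωB97M-V/def2-TZVP//B3LYP-D3(BJ)/def2-SVP raises the barrier, counted from the reactant at its lowest located minimum, by 5.6 kcal/mol.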